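`CC[N:6]=[N+:4]=[N-:7].COC(=O)CC[C:8]#[CH:9]>>CC[n:6]1[n:4][n:7][cH:9][c:8]1CCC(=O)OC`

`CC[N:6]=[N+:4]=[N-:7].CCCC[C:8]#[CH:9]>>CCCC[c:8]1[n:6](CC)[n:4][n:7][cH:9]1`

One class holds both reactions shown: taken from left to right as drawn, either one is a 1,3-dipolar cycloaddition of an azide to an alkyne.

The (methoxycarbonyl)methyl member and the propyl member share one molecule on the left-hand side, ethyl azide, whose chain of three nitrogens runs from N6, which bears the ethyl group, through N4 to N7. The second molecule on the left-hand side of each member is a terminal alkyne, with a hydrogen on C9 and a carbon chain on C8. On the right-hand side of each member stands a single molecule, a triazole, whose ring of five atoms runs N6, N4, N7, C9, C8 and closes back to N6. Two bonds are new there: N6-C8 forms and N7-C9 forms. No bond between labelled atoms is gone; the C8-C9 triple bond and the N6-N4 and N4-N7 bonds of the left-hand side are ring bonds on the right-hand side. The one group that differs is a (methoxycarbonyl)methyl group in the (methoxycarbonyl)methyl member and a propyl group in the propyl member. On both sides of each reaction it is attached to a methylene carbon that is bonded to C8, one carbon away from that atom.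

Which member has the lower, that is the more negative, reaction energy is said only for differences above 1.0 kcal/mol; both reaction energies are defined alike: the difference between the separate, relaxed molecules of the two sides, with the left-hand side subtracted; the reaction energies compared come from the single level B3LYP-D3(BJ)/def2-SVP, for the gas phase; the structures of reactants and products were optimised once, at B3LYP-D3(BJ)/def2-SVP, and their harmonic frequencies come from that level too; free energy is meant at 298.15 K, with each molecule as an ideal gas at 1 atm; a product that is one molecule has less free motion than the two reactants had, and only the free energy counts that loss of entropy.

In electronic energy, -77.2 kcal/mol is computed as the reaction energy of the (methoxycarbonyl)methyl member, -75.0 kcal/mol as that of the propyl member; the (methoxycarbonyl)methyl member's reaction energy is the lower of the two, by 2.2 kcal/mol.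

The reaction energies in free energy are -57.6 kcal/mol (the (methoxycarbonyl)methyl member) and -56.4 kcal/mol (the propyl member): the (methoxycarbonyl)methyl member is lower in reaction energy by 1.2 kcal/mol.

The propyl member's reaction energy less the (methoxycarbonyl)methyl member's equals the energy of an exchange on paper, in which the propyl member's reaction runs forwards and the (methoxycarbonyl)methyl member's backwards.

From electronic energy to free energy, +19.6 kcal/mol is the shift of the (methoxycarbonyl)methyl member's reaction energy and +18.6 kcal/mol that of the propyl member's; that takes the difference from +2.2 kcal/mol to +1.2 kcal/mol: a change of 1.0 kcal/mol.

Within the class (420 counted pairs from 327 reactions), a pair's difference changes by a median of 0.4 kcal/mol, against 18.2 kcal/mol for a reaction energy alone, both as sizes; in eight pairs out of ten the change is 0.8 kcal/mol or less; of 264 pairs with a lower member in electronic energy, that member is still the lower in free energy in 225, the other one in none, and the call is too close in 39; this pair is part of that count.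

In the case of one more pair from this class, estimate the difference in free energy by the one in electronic energy; eight times out of ten the two lie within 0.8 kcal/mol; in 225 of the 264 ranked pairs the lower member stays the same; one reaction energy alone shifts by 18.2 kcal/mol in the median, at least double the 0.4 kcal/mol of a difference; the accuracy of the harmonic treatment is not what these counts test.

Carried over unchanged, this pair's difference would be off by 1.0 kcal/mol, outside the 0.8 kcal/mol allowed; and the (methoxycarbonyl)methyl member keeps the lower reaction energy from electronic energy to free energy.

How often such an estimate holds was counted on some computed cases of the class; for further cases it may hold less often.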